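Read off the drawing first, `C[O:6][CH:4](N)/[N:7]=[CH:8]\C>>C[O:6][CH:8](C)/[N:7]=[CH:4]/N`: C4 bears an amino group, a hydrogen and the methoxy oxygen O6, and its neighbour N7 is double-bonded to C8, which bears a methyl group and a hydrogen. In this step a carbon-oxygen bond forms, a carbon-oxygen bond breaks, a carbon-nitrogen single bond becomes a double bond and a carbon-nitrogen double bond becomes a single bond; the steps of its class, steps that start from one molecule, taken from a public data set and computed anew, all share this pattern of bonds between the same elements. For the class it counts which bonds change and which of them share an atom, nothing else in the molecule; no member has more than 9 non-hydrogen atoms.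

The reactant is an open-chain imine with the double bond between N7 and C8. C4 carries three heteroatoms: O6, N7 and the amino nitrogen. C8 has N7 as its one heteroatom. The four changing bonds share four atoms: O6 belongs to C8-O6 and C4-O6, N7 belongs to C8-N7 and C4-N7, C4 belongs to C4-O6 and C4-N7, and C8 belongs to C8-O6 and C8-N7. C8-O6 forms and C4-O6 breaks, which hands the methoxy group from one carbon to the other across N7. C8-N7 drops to a single bond, and C4-N7 rises to a double bond. At the saddle point O6, C4, N7 and C8 form a ring of four atoms. The product is an amidine: C4 now bears the double bond to N7 next to its amino group, and C8 now bears the methoxy group next to its methyl group.

B3LYP-D3(BJ)/def2-SVP, gas phase, for energies, geometries and harmonic frequencies alike; in this class one molecule passes through the saddle point, and both barriers count from the minimum at the reactant end of the path. Vibrations keep half a quantum each even at absolute zero: the zero-point energy; its change on the way to the saddle point goes into the barrier. The electronic barrier of this step, 43.4 kcal/mol, becomes 41.0 kcal/mol with zero-point energy: the correction amounts to -2.4 kcal/mol. -2.2 kcal/mol is the median correction over 66 of the class's steps, and -2.8 kcal/mol to -1.3 kcal/mol holds four in five of them; the step told here lies inside that range. Taking 2.2 kcal/mol off the electronic barrier of each of these steps gave the one with zero-point energy to within 0.9 kcal/mol in at least four cases in five: the margin to keep. The rule's answer for this step is 41.2 kcal/mol, the calculated barrier 41.0 kcal/mol; they part by 0.2 kcal/mol: inside the margin.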